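`N#CC[C:4]#[N+:8][S-:5].C[C:9](c1ncco1)=[O:7]`

Two bonds have to be made, C4-O7 and S5-C9, in this reaction: `N#CC[C:4]#[N+:8][S-:5].C[C:9](c1ncco1)=[O:7]>>C[C@:9]1(c2ncco2)[S:5][N:8]=[C:4](CC#N)[O:7]1`. As drawn, from left to right, this step is a 1,3-dipolar cycloaddition of a nitrile sulfide to a carbonyl group.

I take the left partner now: `N#CC[C:4]#[N+:8][S-:5]`. Three atoms form its reacting chain: C4, N8 and S5. C4 carries a cyanomethyl group. N8 has a formal plus charge and a triple bond to C4. S5 stands at the end of the chain with a formal minus charge.

Now the right partner: `C[C:9](=[O:7])c1ncco1`. C9 is the carbonyl carbon and O7 is its oxygen. C9 carries a methyl group and an oxazole ring.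

What else changes in the drawing? C4-N8 goes from a triple bond to a double bond. O7-C9 drops to a single bond. The chain stays joined through N8. S5 bonds to C9, and C4 bonds to O7. That gives me the product: `C[C@@:9]1(c2ncco2)[O:7][C:4](CC#N)=[N:8][S:5]1`. It holds a new five-membered ring made of one oxygen, one sulfur, one nitrogen and two carbons. C9 now carries four different substituents. The cyano group and the oxazole ring are drawn alike on both sides.

That settles the structures. Two things stay open for me: the height of the barrier and the place of the transition state on the path.

Now the terms: energies are given in electronic energy at B3LYP-D3(BJ)/def2-SVP in the gas phase and a barrier is counted from the complex of the two partners, unless something else is named. Bond orders are Wiberg bond orders in the IAO basis.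

I take C4-O7 and S5-C9 as my two gauges. 1% of the way along the stretch of the path in which the bonds change, the electronic energy at B3LYP-D3(BJ)/def2-SVP in the gas phase lies 6.5 kcal/mol above the complex of the two partners; C4-O7 measures 2.40 Å (bond order 0.04), S5-C9 measures 3.00 Å (0.06).

Where does the transition state lie? The transition state lies at 36% of the stretch of the path in which the bonds change.

Is that transition state early or late? Early or late is judged here by the bond orders: on average the two forming bonds have come 31% of their way at the transition state (early under 40%, late over 60%), which makes it early; the place on the way, in per cent of the stretch, is a second measure.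

How high is the barrier? The climb comes out as a barrier of 13.8 kcal/mol at B3LYP-D3(BJ)/def2-SVP in the gas phase, in electronic energy, above the complex of the two partners. Beside it stands a barrier of 14.4 kcal/mol at ωB97M-V/def2-TZVP//B3LYP-D3(BJ)/def2-SVP in the gas phase, in electronic energy, above the complex of the two partners.

The path runs in one stage.

Then I read C4-O7 and S5-C9 again. 98% of the way along the stretch of the path in which the bonds change, the electronic energy at B3LYP-D3(BJ)/def2-SVP in the gas phase lies 15.3 kcal/mol below the complex of the two partners; C4-O7 measures 1.37 Å (bond order 1.01), S5-C9 measures 2.07 Å (0.81). At 98% of that stretch the path is not yet at its end: the energy there lies 4.7 kcal/mol above the minimum at the product end of the path. The whole path carries a -20.0 kcal/mol reaction energy at B3LYP-D3(BJ)/def2-SVP in the gas phase, in electronic energy, between the minima at the two ends of the path. On the same geometries the more reliable ωB97M-V/def2-TZVP gives this step a reaction energy of -31.5 kcal/mol.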